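`CCC[C@@H:5]([CH2:2]C)[O:9][C:7](SC)=[S:3]`

C5 carries a propyl chain and the oxygen O9, and its neighbour C2 carries a methyl group and the hydrogen H2. O9 joins C5 to C7, which also bears the doubly bonded sulfur S3 and a second sulfur with a methyl group on it. The step as drawn is `CCC[C@@H:5]([CH2:2]C)[O:9][C:7](SC)=[S:3]>>CCC/[CH:5]=[CH:2]\C.CS[C:7](=[O:9])[SH:3]`. The step drawn here, read from left to right, is a Chugaev elimination.

Which bonds have to change? H2-S3 forms, while H2-C2 and C5-O9 break. C2-C5 rises to a double bond, O9-C7 rises to a double bond, and C7-S3 drops to a single bond. At the transition state the reacting atoms form a ring of six atoms.

What should the barrier be? The forecaster reasoned that sulfur should accept the hydrogen easily. It reasoned that the change from thione to carbonyl would release energy. The two alkyl branches on C5 should stabilize positive charge there. The cis alkene was thought to cost some energy. The forecaster judged the height of the barrier from these points.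

Which bond should move first? The forecaster expected C5-O9 to stretch first because its heterolytic loosening should be easy. That loosening should build positive character at C5 and then acidify H2. The hydrogen transfer to S3 was thought to catch up later.

What shape should the path have? The forecaster pictured a single saddle with both changes under way, so it expected a central transition state and one continuous stage.

What follows is electronic energy at B3LYP-D3(BJ)/def2-SVP in the gas phase, with each barrier counted from the minimum at the reactant end of the path, wherever nothing else is named. By bond order is meant the Wiberg bond order in the IAO basis.

The bonds to watch are H2-S3, H2-C2 and C5-O9. In the calculation, once 23% of the stretch of the path in which the bonds change lies behind, the electronic energy at B3LYP-D3(BJ)/def2-SVP in the gas phase has come to 22.0 kcal/mol above the minimum at the reactant end of the path; H2-S3 measures 2.18 Å (bond order 0.07), H2-C2 measures 1.10 Å (0.85), C5-O9 measures 1.80 Å (0.64).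

Where does the transition state lie? The transition state is reached at 61% of the stretch of the path in which the bonds change. The blind forecast that the transition state would be central holds: at the transition state the three forming and breaking bonds stand, on average, at 46% of their change in bond order; under 40% counts as early and over 60% as late, so it is central; the per cent of the stretch measures something else, the place on the way.

How high is the barrier? The calculation gives a 35.7 kcal/mol barrier at ωB97M-V/def2-TZVP//B3LYP-D3(BJ)/def2-SVP in the gas phase, in electronic energy, above the minimum at the reactant end of the path. Beside it stands a 30.2 kcal/mol barrier at B3LYP-D3(BJ)/def2-SVP in the gas phase, in electronic energy, above the minimum at the reactant end of the path. The blind forecast of 37.0 kcal/mol for the barrier in electronic energy above the minimum at the reactant end of the path at B3LYP-D3(BJ)/def2-SVP in the gas phase came out 6.8 kcal/mol too high.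

Do the bonds change together or one after the other? The blind forecast that C5-O9 would change before H2-S3 along the path holds: along the path C5-O9 changes before H2-S3. C5-O9 has made half of its change by 43% of the stretch of the path in which the bonds change, while H2-S3 has made half of its change by 71% of that stretch. Along the path H2-C2 lags behind C5-O9. As for the shape of the path, the blind forecast that the path would run in one stage holds: the path runs in one stage.

Now H2-S3, H2-C2 and C5-O9 come up once more. Once 97% of the stretch of the path in which the bonds change lies behind, the electronic energy at B3LYP-D3(BJ)/def2-SVP in the gas phase has come to 18.3 kcal/mol above the minimum at the reactant end of the path; H2-S3 measures 1.37 Å (bond order 0.87), H2-C2 measures 1.87 Å (0.08), C5-O9 measures 2.40 Å (0.04).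

The path goes on beyond the point at 97% of that stretch: the energy there is still 11.5 kcal/mol above the minimum at the product end of the path. The step has a 6.8 kcal/mol reaction energy at B3LYP-D3(BJ)/def2-SVP in the gas phase, in electronic energy, between the minima at the two ends of the path.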